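`COC(=O)C[NH2+:3][BH3-:5].c1coc(C[CH:7]=[O:8])n1`

Let us start with what sits around the reacting atoms on the board. Boron B5 is bonded directly to nitrogen N3 and carries three hydrogens, one of them H5. N3 carries two hydrogens, one of them H3, and a methylene that leads on to a methyl ester. In the other molecule, C7 is an aldehyde carbon double-bonded to O8. Its neighbour is a methylene attached to an oxazole ring, at the ring carbon between oxygen and nitrogen.

We write the whole step out: `COC(=O)C[NH2+:3][BH3-:5].c1coc(C[CH:7]=[O:8])n1>>COC(=O)C[NH:3][BH2:5].c1coc(C[CH2:7][OH:8])n1`.

As drawn, from left to right, this step is a transfer of two hydrogens from an amine borane to a carbonyl group.

Partner A is `[BH3-:5][NH2+:3]CC(=O)OC`, which bears N3, H3, B5 and H5, and partner B is `[O:8]=[CH:7]Cc1ncco1`, which bears C7 and O8.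

Which bonds have to change? H3-O8 and H5-C7 form, H3-N3 and B5-H5 break, and C7-O8 drops to a single bond.

What would one predict from the drawing alone? The forecaster reasoned that H5 should travel to C7 as a hydride and that H3 should travel to O8 as a proton. It reasoned that the hydride would drive the step since the polarised B5-H5 bond should meet an electrophilic C7. The forecaster concluded that H5-C7 would be further along than H3-N3 at the saddle. It guessed a length for H5-C7 there and expected H3-N3 to stretch only slightly from its resting value. The forecaster thought the ester group would make boron hold its hydrogens a little more tightly. It expected that to push the barrier upward.

Now we go to the saddle point itself. Along the way from one side to the other, the path runs in one stage. The optimised structure has 1.37 Å for H3-O8 and 1.32 Å for H5-C7 and 1.15 Å for H3-N3 and 1.40 Å for B5-H5 at the transition state.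

The forecast of 1.40 Å for H5-C7 came out 0.08 Å too long, which counts as a hit.

For the bond at nitrogen, the forecast of 1.08 Å for H3-N3 came out 0.07 Å too short, which counts as a hit.

To ask how far each bond has come, we need a common measure: the bond orders are of Wiberg's kind, in the IAO basis and the charges are IAO charges, at B3LYP-D3(BJ)/def2-SVP. On the carbon side, H5-C7 has covered 52% of the way to its product bond order at the transition state. At nitrogen, H3-N3 has covered 32% of the way to its product bond order.

The blind forecast that H5-C7 would be further along than H3-N3 at the transition state holds: at the transition state, H5-C7 is further along than H3-N3.

Turning to the remaining two bonds, B5-H5 has covered 54% of the way to its product bond order at the transition state, and H3-O8 has covered 35% of the way to its product bond order. B5-H5 and H5-C7 are about equally far along at the transition state. Where does that put the saddle between the two ends? This is a central transition state, and the four forming and breaking bonds have made 43% of their change in bond order on average at the transition state.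

Which partner gives electrons on the way there? Partner A has given up 0.30 e of charge at the transition state.

Before we talk about energies, the level is ωB97M-V/def2-TZVP//B3LYP-D3(BJ)/def2-SVP in the gas phase, the energies are given in enthalpy and a barrier is counted from the separated molecules, unless something else is named. What does it cost to bend each partner into shape? The electronic distortion energy of partner A at B3LYP-D3(BJ)/def2-SVP in the gas phase, 23.7 kcal/mol, is larger than that of partner B, 19.0 kcal/mol. Against that cost stands an electronic interaction energy of -48.0 kcal/mol between the two distorted partners at the transition state at B3LYP-D3(BJ)/def2-SVP in the gas phase.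

How high is the pass, then? The calculation gives a 2.4 kcal/mol barrier in enthalpy above the separated molecules at ωB97M-V/def2-TZVP//B3LYP-D3(BJ)/def2-SVP in the gas phase.

The blind forecast of 23.0 kcal/mol for the barrier in enthalpy above the separated molecules at ωB97M-V/def2-TZVP//B3LYP-D3(BJ)/def2-SVP in the gas phase came out 20.6 kcal/mol too high.

And where does the step end? On the far side we arrive at a reaction energy that comes to -24.4 kcal/mol in enthalpy between the separate, relaxed molecules of the two sides at ωB97M-V/def2-TZVP//B3LYP-D3(BJ)/def2-SVP in the gas phase.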